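Which of all these numbers is "the barrier" of this step?

Start from the drawing: `Fc1ccccc1[C:7]#[N+:2][O-:4].FC(F)(F)[C:5]#[CH:3]>>Fc1ccccc1-[c:7]1[n:2][o:4][c:5](C(F)(F)F)[cH:3]1`. C7 carries a phenyl ring with a fluorine beside the point of attachment, and it is triply bonded to N2. N2 bears a formal positive charge and holds O4, which bears the negative one. On the other molecule, C5 carries the trifluoromethyl group and C3 carries only a hydrogen. The new bonds are C7-C3 and O4-C5, and the product holds a five-membered ring.

The step drawn here, read from left to right, is a 1,3-dipolar cycloaddition of a nitrile oxide to an alkyne.

One saddle point lies between these two ends. How high does it stand above the two starting molecules? And how far does that height move from one kind of energy to the next?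

Take the plainest kind first. The setting, unless another is named: electronic energy, ωB97M-V/def2-TZVP//B3LYP-D3(BJ)/def2-SVP, the gas phase, with a barrier measured from the separated molecules. For this saddle point the calculation arrives at a 12.7 kcal/mol barrier in electronic energy above the separated molecules at ωB97M-V/def2-TZVP//B3LYP-D3(BJ)/def2-SVP in the gas phase.

Now we can go through the terms one at a time. Every molecule keeps a residual vibrational energy even in its lowest vibrational state, and that residue is the zero-point energy. With this term in the count, the step shows a 13.2 kcal/mol barrier in electronic energy with zero-point energy above the separated molecules at ωB97M-V/def2-TZVP//B3LYP-D3(BJ)/def2-SVP in the gas phase. As a shift, the barrier, counted from the separated molecules, moves by 0.5 kcal/mol when electronic energy with zero-point energy takes the place of electronic energy at B3LYP-D3(BJ)/def2-SVP in the gas phase: the two values count as about the same.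

Enthalpy is the next kind, and it brings a 12.9 kcal/mol barrier in enthalpy above the separated molecules at ωB97M-V/def2-TZVP//B3LYP-D3(BJ)/def2-SVP in the gas phase. Counted as a shift, the barrier, counted from the separated molecules, moves by 0.2 kcal/mol when enthalpy takes the place of electronic energy at B3LYP-D3(BJ)/def2-SVP in the gas phase: the two values count as about the same.

Free energy comes after that, and here the calculation arrives at a 24.9 kcal/mol barrier in free energy (harmonic, 1 atm) above the separated molecules at ωB97M-V/def2-TZVP//B3LYP-D3(BJ)/def2-SVP in the gas phase. The barrier, counted from the separated molecules, rises by 12.2 kcal/mol when free energy (harmonic, 1 atm) takes the place of electronic energy at B3LYP-D3(BJ)/def2-SVP in the gas phase.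

What about the low modes? Treated after Grimme, they lead to a 26.1 kcal/mol barrier in free energy (low modes after Grimme, 1 atm) above the separated molecules at ωB97M-V/def2-TZVP//B3LYP-D3(BJ)/def2-SVP in the gas phase. The barrier, counted from the separated molecules, rises by 13.4 kcal/mol when free energy (low modes after Grimme, 1 atm) takes the place of electronic energy at B3LYP-D3(BJ)/def2-SVP in the gas phase.

The standard state is the last choice to look at. With it changed, the harmonic treatment leads to a 23.0 kcal/mol barrier in free energy (harmonic, 1 M) above the separated molecules at ωB97M-V/def2-TZVP//B3LYP-D3(BJ)/def2-SVP in the gas phase. The barrier, counted from the separated molecules, rises by 10.3 kcal/mol when free energy (harmonic, 1 M) takes the place of electronic energy at B3LYP-D3(BJ)/def2-SVP in the gas phase. The treatment of the low modes, under that same standard state, comes to a 24.2 kcal/mol barrier in free energy (low modes after Grimme, 1 M) above the separated molecules at ωB97M-V/def2-TZVP//B3LYP-D3(BJ)/def2-SVP in the gas phase. The barrier, counted from the separated molecules, rises by 11.5 kcal/mol when free energy (low modes after Grimme, 1 M) takes the place of electronic energy at B3LYP-D3(BJ)/def2-SVP in the gas phase.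

All of these belong to one and the same saddle point, and each one is a barrier only together with the name of its kind of energy.

Where does the step lead? The step shows a -79.0 kcal/mol reaction energy in electronic energy between the minima at the two ends of the path at B3LYP-D3(BJ)/def2-SVP in the gas phase. It also shows a -84.4 kcal/mol reaction energy in electronic energy between the minima at the two ends of the path at ωB97M-V/def2-TZVP//B3LYP-D3(BJ)/def2-SVP in the gas phase.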